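`C[C:9](C)=[NH+:3][C-:1](C)N.C[CH3:5]`

Which bonds have to be made and broken among C1, C5, C9 and H5? Read them off the reaction as drawn: `C[C:9](C)=[NH+:3][C-:1](C)N.C[CH3:5]>>C[CH:9](C)[NH:3][C:1](C)(N)[CH2:5]C`. This step is classed by the bonds that change in it: a carbon-carbon bond forms, a carbon-hydrogen bond forms, a carbon-hydrogen bond breaks and a carbon-nitrogen double bond becomes a single bond; the other members are steps that start from two molecules, taken from a public data set and computed anew, that share this pattern. Of a structure only the changing bonds, and which of them have an atom in common, decide on membership; 10 non-hydrogen atoms is the largest member's size.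

C1-C5 forms, C9-H5 forms and C5-H5 breaks, and C9-N3 drops to a single bond. What are the two molecules? One molecule is ethane: C5 is one of its two carbons, H5 is one of the three hydrogens on C5, and a methyl group is the neighbour of C5. The other molecule carries two formal charges on a chain of three heavy atoms, C9, N3 and C1. C9 carries two methyl groups and is double-bonded to N3. N3 carries one hydrogen and a formal plus charge, and it links C9 to C1. C1 carries a formal minus charge, a methyl group and an amino group. What do the reacting atoms look like at the saddle point? There C1, N3, C9, H5 and C5 form a ring of five atoms. And what is new in the product? C1 now bears an ethyl group beside its methyl and amino groups, C9 bears the former H5 beside its two methyl groups, and N3 is a neutral amine nitrogen between them.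

Geometries from B3LYP-D3(BJ)/def2-SVP; on them electronic energies in the gas phase, barriers from the separated molecules. At M06-2X/def2-TZVP this step's barrier is 29.1 kcal/mol, at ωB97M-V/def2-TZVP 26.9 kcal/mol: a move by -2.2 kcal/mol. Its class, 78 steps computed alike, has a median of -1.2 kcal/mol for that change, with eight of ten from -1.8 kcal/mol to -0.5 kcal/mol: this step lies under the lower end of that span. Take the barrier at M06-2X/def2-TZVP of a next step computed alike and add the median of its class; the barrier at ωB97M-V/def2-TZVP should lie within 0.7 kcal/mol of that: eight of ten or more of the counted steps lay inside. Two distances for this step: 2.2 kcal/mol between its barriers at M06-2X/def2-TZVP and at ωB97M-V/def2-TZVP as they stand, 1.0 kcal/mol once the median is added (27.9 kcal/mol): the latter is outside the allowance. This step is one of the 78 steps counted.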